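`Cl[C:8][CH2:2]C1CC1`

Two bonds have to be dealt with here: H2-C8 has to be made and H2-C2 has to be broken. One hydrogen, H2, moves from C2 to the neighbouring C8. The reaction as drawn is `Cl[C:8][CH2:2]C1CC1>>Cl/[CH:8]=[CH:2]/C1CC1`. As drawn, from left to right, this step is a 1,2-shift of hydrogen in a singlet carbene.

Start on the left of the arrow. C8 has just two bonds, one to chlorine and one to C2, and it carries no hydrogen of its own. C2 carries two hydrogens, H2 among them, and also the ring. The three-membered carbon ring is drawn the same on both sides of the arrow, and none of its bonds has to be made or broken.

Now go to the right of the arrow. C8 holds the chlorine and the former H2. C2 keeps one hydrogen and the ring. C2-C8 rises to a double bond. The chlorine stays on C8 in the drawing, so everything to watch sits on H2, C2 and C8.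

What a chemist wants from the calculation is plain: the distances around H2, the height of the barrier, and the energy of the whole step. For the energies, unless something else is named, barriers are counted from the minimum at the reactant end of the path and given in electronic energy, in the gas phase, at B3LYP-D3(BJ)/def2-SVP. For the bonds, by bond order is meant the Wiberg bond order in the IAO basis, by charge the IAO charge. The path has a single stage.

Look at H2 and its distances to C8 and C2: 23% into the stretch of the path in which the bonds change, the electronic energy at B3LYP-D3(BJ)/def2-SVP in the gas phase stands at 4.6 kcal/mol above the minimum at the reactant end of the path; H2-C8 is 1.61 Å long (bond order 0.19), H2-C2 is 1.16 Å long (0.72).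

Where does the transition state lie? 50% of the stretch of the path in which the bonds change lies before the transition state. How far have H2-C8 and H2-C2 gone at that point? At the transition state the two forming and breaking bonds stand, on average, at 44% of their change in bond order; under 40% counts as early and over 60% as late, so it is central; the per cent of the stretch measures something else, the place on the way.

How high is the climb for H2? The calculation finds an 8.0 kcal/mol barrier at B3LYP-D3(BJ)/def2-SVP in the gas phase, in electronic energy, above the minimum at the reactant end of the path. Beside it the calculation places a 7.5 kcal/mol barrier at ωB97M-V/def2-TZVP//B3LYP-D3(BJ)/def2-SVP in the gas phase, in electronic energy, above the minimum at the reactant end of the path.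

On the other side of the saddle point, look again at H2-C8 and H2-C2: 76% into the stretch of the path in which the bonds change, the electronic energy at B3LYP-D3(BJ)/def2-SVP in the gas phase stands at 1.3 kcal/mol below the minimum at the reactant end of the path; H2-C8 is 1.19 Å long (bond order 0.75), H2-C2 is 1.55 Å long (0.17).

From the point at 76% of that stretch the energy has 60.1 kcal/mol yet to fall to the minimum at the product end of the path. The step as drawn has a reaction energy of -61.4 kcal/mol at B3LYP-D3(BJ)/def2-SVP in the gas phase, in electronic energy, between the minima at the two ends of the path.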